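Look at the two molecules in `c1coc([C:6]2=[CH:4][CH2:12][CH2:10][CH:1]=[CH:8]2)c1.O=C1OC(=O)[CH:5]=[CH:7]1>>c1coc(-[c:6]2[cH:8][cH:1][cH:10][cH:12][cH:4]2)c1.O=C1OC(=O)[CH2:5][CH2:7]1`. The furan ring sits on C6, and C6 has a double bond to C4. C4 stands next to C12, C12 next to C10, and C10 next to C1, which has a double bond to C8. C12 carries H12 and C10 carries H10. In the anhydride, C5 and C7 are joined by a double bond, and each of them bears a carbonyl group. What must change? H12-C12 and C10-H10 break, while H12-C7 and H10-C5 form.

As drawn, from left to right, this step is a transfer of two hydrogens from a dihydroarene to an alkene, drawn as one step.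

So how high is the barrier of this step? And what becomes of that number when you change the kind of energy, the level or the medium?

Energies are given in electronic energy at ωB97M-V/def2-TZVP//B3LYP-D3(BJ)/def2-SVP in the gas phase, unless something else is named, and a barrier is counted from the separated molecules. Your starting point for this saddle point is a barrier in electronic energy above the separated molecules at ωB97M-V/def2-TZVP//B3LYP-D3(BJ)/def2-SVP in the gas phase that comes to 28.8 kcal/mol.

Now walk through the kinds of energy. Next comes a barrier in electronic energy with zero-point energy above the separated molecules at ωB97M-V/def2-TZVP//B3LYP-D3(BJ)/def2-SVP in the gas phase that comes to 25.8 kcal/mol. Enthalpy is the next stop, with a barrier in enthalpy above the separated molecules at ωB97M-V/def2-TZVP//B3LYP-D3(BJ)/def2-SVP in the gas phase that comes to 25.5 kcal/mol. And the free energy? The calculation arrives at a barrier in free energy (harmonic, 1 atm) above the separated molecules at ωB97M-V/def2-TZVP//B3LYP-D3(BJ)/def2-SVP in the gas phase that comes to 37.8 kcal/mol.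

What about the soft vibrations? In the treatment of low modes after Grimme, each vibration's entropy lies between that of a harmonic oscillator and that of a free rotor, the softer the vibration the closer to the rotor, while zero-point energy and enthalpy stay harmonic. That treatment brings a barrier in free energy (low modes after Grimme, 1 atm) above the separated molecules at ωB97M-V/def2-TZVP//B3LYP-D3(BJ)/def2-SVP in the gas phase that comes to 39.1 kcal/mol.

Now change the standard state. You then have a barrier in free energy (harmonic, 1 M) above the separated molecules at ωB97M-V/def2-TZVP//B3LYP-D3(BJ)/def2-SVP in the gas phase that comes to 35.9 kcal/mol. The low-mode treatment has a barrier in free energy (low modes after Grimme, 1 M) above the separated molecules at ωB97M-V/def2-TZVP//B3LYP-D3(BJ)/def2-SVP in the gas phase that comes to 37.2 kcal/mol.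

Next, keep the geometries and change the level. The barrier in electronic energy above the separated molecules in the gas phase, always with the saddle point and the minima on both sides as optimised at B3LYP-D3(BJ)/def2-SVP, comes to 15.5 kcal/mol at B3LYP-D3(BJ)/def2-SVP, 17.7 kcal/mol at B3LYP-D3(BJ)/6-31G(d), 19.6 kcal/mol at B3LYP-D3(BJ)/def2-TZVP, 22.1 kcal/mol at ωB97X-D/def2-SVP and 28.8 kcal/mol at ωB97M-V/def2-TZVP. Take each level in turn against the level of the geometry. To begin, in electronic energy in the gas phase, the change from B3LYP-D3(BJ)/def2-SVP to B3LYP-D3(BJ)/6-31G(d)//B3LYP-D3(BJ)/def2-SVP raises the barrier, counted from the separated molecules, by 2.1 kcal/mol. Then, in electronic energy in the gas phase, the change from B3LYP-D3(BJ)/def2-SVP to B3LYP-D3(BJ)/def2-TZVP//B3LYP-D3(BJ)/def2-SVP raises the barrier, counted from the separated molecules, by 4.0 kcal/mol. And with the other functional, in electronic energy in the gas phase, the change from B3LYP-D3(BJ)/def2-SVP to ωB97X-D/def2-SVP//B3LYP-D3(BJ)/def2-SVP raises the barrier, counted from the separated molecules, by 6.5 kcal/mol.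

What does a surrounding continuum do? Going from the gas phase to a conductor-like polarizable continuum model of acetonitrile at B3LYP-D3(BJ)/def2-SVP, in electronic energy, lowers the barrier, counted from the separated molecules, by 1.3 kcal/mol. With the second model, going from the gas phase to the SMD (solvation model based on density) continuum model of acetonitrile at B3LYP-D3(BJ)/def2-SVP, in electronic energy, moves the barrier, counted from the separated molecules, by 0.5 kcal/mol, which counts as about the same. Now the other solvent: going from the gas phase to a conductor-like polarizable continuum model of toluene at B3LYP-D3(BJ)/def2-SVP, in electronic energy, moves the barrier, counted from the separated molecules, by 0.6 kcal/mol, which counts as about the same. Its second model gives this: going from the gas phase to the SMD (solvation model based on density) continuum model of toluene at B3LYP-D3(BJ)/def2-SVP, in electronic energy, moves the barrier, counted from the separated molecules, by 0.6 kcal/mol, which counts as about the same.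

Where does the step lead?

The step has a -40.2 kcal/mol reaction energy in electronic energy between the minima at the two ends of the path at ωB97M-V/def2-TZVP//B3LYP-D3(BJ)/def2-SVP in the gas phase.

It also shows a -40.8 kcal/mol reaction energy in electronic energy between the minima at the two ends of the path at B3LYP-D3(BJ)/def2-SVP in the gas phase.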